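In the diene `CO[C:8]1=[CH:4][CH:6]=[CH:9]C1` a methoxy group sits on C8, one end of the conjugated unit C8, C4, C6, C9, and a ring methylene carbon joins C8 to C9, so the molecule as drawn is a five-membered carbocycle. C4, C6 and C9 each carry a hydrogen atom. The partner `C[N:3]=[O:7]` is a nitroso compound in which N3 bears a methyl group and is doubly bonded to O7. With labels the step is `CO[C:8]1=[CH:4][CH:6]=[CH:9]C1.C[N:3]=[O:7]>>CO[C@@:8]12C[C@@H:9]([CH:6]=[CH:4]1)[O:7][N:3]2C`. Two bonds form: C8-N3 is a new bond at the carbon that holds the methoxy group, and C9-O7 is a new bond at the unsubstituted end. Within the diene, C8-C4 drops to a single bond and C6-C9 drops to a single bond, while C4-C6 rises to a double bond; N3-O7 drops to a single bond. The product `CO[C@:8]12[CH:4]=[CH:6][C@H:9](C1)[O:7][N:3]2C` is bicyclic, with the methylene carbon as a bridge between C8 and C9. At the saddle point the reacting atoms form a ring of six atoms, and the approach is endo. The saddle point and the minima on both sides were optimised at B3LYP-D3(BJ)/def2-SVP in the gas phase; every other level enters as a single point on those structures. How high is the barrier, and by how much does the number differ when another level is named? One convention comes before any energy: unless something else is named, an energy here is an electronic energy at B3LYP-D3(BJ)/def2-SVP in the gas phase, and a barrier is counted from the separated molecules. The shifts are taken with the geometry's own level as reference, beginning with the same basis set: set against B3LYP-D3(BJ)/def2-SVP, B3LYP/def2-SVP//B3LYP-D3(BJ)/def2-SVP raises the barrier, counted from the separated molecules, by 7.0 kcal/mol, both in electronic energy in the gas phase. For the triple-zeta basis set, set against B3LYP-D3(BJ)/def2-SVP, B3LYP-D3(BJ)/def2-TZVP//B3LYP-D3(BJ)/def2-SVP raises the barrier, counted from the separated molecules, by 4.7 kcal/mol, both in electronic energy in the gas phase. Next come the two levels built on the other functional. At the first of them, set against B3LYP-D3(BJ)/def2-SVP, M06-2X/6-31G(d)//B3LYP-D3(BJ)/def2-SVP raises the barrier, counted from the separated molecules, by 5.3 kcal/mol, both in electronic energy in the gas phase. At the second, set against B3LYP-D3(BJ)/def2-SVP, M06-2X/6-311+G(d,p)//B3LYP-D3(BJ)/def2-SVP raises the barrier, counted from the separated molecules, by 6.8 kcal/mol, both in electronic energy in the gas phase. The barriers themselves come in the same order of levels. The geometry's own level yields a barrier of 2.0 kcal/mol in electronic energy above the separated molecules at B3LYP-D3(BJ)/def2-SVP in the gas phase. The first single point corresponds to a barrier of 9.0 kcal/mol in electronic energy above the separated molecules at B3LYP/def2-SVP//B3LYP-D3(BJ)/def2-SVP in the gas phase. The triple-zeta single point has a barrier of 6.7 kcal/mol in electronic energy above the separated molecules at B3LYP-D3(BJ)/def2-TZVP//B3LYP-D3(BJ)/def2-SVP in the gas phase. Then comes a barrier of 7.3 kcal/mol in electronic energy above the separated molecules at M06-2X/6-31G(d)//B3LYP-D3(BJ)/def2-SVP in the gas phase. The final entry is a barrier of 8.8 kcal/mol in electronic energy above the separated molecules at M06-2X/6-311+G(d,p)//B3LYP-D3(BJ)/def2-SVP in the gas phase.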